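How high is the barrier for this step? Turn first to the drawing.

`FC(F)(F)c1ccc(-n2cccc2[CH:3]=[O:4])cc1.[IrH+:1]<-1<-2<-3<-45(<-[c]6([c-]4(C)[c]1(C)[c]2(C)[c]63C)C)<-[NH:7](C)CC[O:6]5>>FC(F)(F)c1ccc(-n2cccc2[CH2:3][OH:4])cc1.[Ir+:1]<-1<-2<-3<-45([O:6]CC[N:7]5C)<-[c-]5([c]4(C)[c]1(C)[c]3([c]52C)C)C`

As drawn, the step is a transfer of two hydrogens, one from iridium and one from nitrogen, to a carbonyl group. In the drawing C3-H1 and O4-H7 form, and Ir1-H1 and N7-H7 break. The origin of both energies and geometries is a neural network potential named OrbMol v2. An arrow in the drawing marks a ligand atom that lends electrons to the metal, and neighbouring carbons with arrows are held side-on as one unit. The ligands of Ir1 at the start include pentamethylcyclopentadienyl and an amino alkoxide. Ir1 also holds the hydride H1, while N7 carries H7 and a methyl group, and a chain of methylene groups links N7 to O6. The whole is neutral, as the charges drawn on the metal and on its ring cancel. The two molecules make up a single complex at the start and at the end. The partner is an aldehyde: C3 sits on a pyrrole ring, whose nitrogen bears a benzene ring with a trifluoromethyl group. The aromatic ring on C3 points away from the ring ligand of Ir1, and the opposite arrangement was not computed.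

The forecaster saw the drawing, the kind of step, the method and a note on the starting form, and no number. The forecaster took H1 on iridium as the hydridic partner and H7 on N7 as the acidic one, and pictured a concerted outer-sphere transfer through one cyclic arrangement. It supposed that a hydrogen bond from H7 to O4 already held the start together, and that this hold had to be partly given up on the way to the top. It reasoned that the electron-rich ring ligand and the anionic alkoxide O6 made H1 strongly hydridic, which argued for a low barrier, but that the pyrrole nitrogen donated into the carbonyl and weakened C3 as an electrophile, and that the electron-withdrawing aryl group offset this only in part while adding some crowding near C3. Weighing these, it settled on a modest barrier, with the hydride leading and the proton lagging on a very asynchronous path. The energy balance looked even: reducing the carbonyl was favourable, yet the step lost conjugation with the pyrrole and left an unsaturated metal with an amido nitrogen, partly relieved by donation from O6 and by a hydrogen bond from the new alcohol, and it called the result slightly uphill. It judged that a step in such balance pointed to a central to slightly late saddle point, with the new carbon-hydrogen bond well formed but still long and the metal-hydrogen bond stretched.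

Now to the calculation. OrbMol v2 imitates ωB97M-V/def2-TZVPD; a small network trained at this level on similar steps corrected the electronic energies. Zero-point energy is missing from the electronic energies, and a hydrogen moves in this step. Gas-phase electronic energy is meant, measured from the first minimum. The answer is a saddle point 20.0 kcal/mol above the start. The barrier is counted from one arrangement and conformer of the partners, and a lower one is not ruled out. On the barrier the forecaster named 11.0 kcal/mol, which is 9.0 kcal/mol too low. The step ends 2.2 kcal/mol above its start. On end minus start the forecaster offered 3.0 kcal/mol, which is 0.8 kcal/mol too high.

At the transition state the hydride lies nearer to carbon than to the metal but still bridges both, and the proton is on the move. At the outset Ir1-H1 is 1.59 Å, at the top 1.98 Å. For Ir1-H1 at the saddle the guess stood at 1.72 Å, 0.26 Å too short. C3-H1 is 1.21 Å at the top and 1.10 Å at the finish. On C3-H1 at the saddle point the forecaster gave 1.55 Å, which is 0.34 Å too long. N7-H7 runs from 1.02 Å at the outset to 1.14 Å at the top. O4-H7 is 0.98 Å at the finish. The saddle-point length of O4-H7 is left out, as the method fixes it less well. The angle Ir1-H1-C3 measures 139° at the top. At the top O4-C3 comes to 1.33 Å; it is 1.22 Å at the outset and 1.42 Å at the finish. Ir1-N7 is 2.16 Å at the outset, 2.11 Å at the top and 1.96 Å at the finish. At the outset Ir1-O6 is 2.07 Å, at the top 2.00 Å, at the finish 1.97 Å.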